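`CO[c:8]1[cH:4][cH:7]c(=O)o[cH:9]1.C[C:3]#[C:2]Br`

Which bonds have to be made and broken between C7, C9, C2 and C3 in `CO[c:8]1[cH:4][cH:7]c(=O)o[cH:9]1.C[C:3]#[C:2]Br>>CO[C:8]1=[CH:4][C@H:7]2C(=O)O[C@@H:9]1[C:3](C)=[C:2]2Br`?

As drawn, from left to right, this step is a Diels-Alder reaction of a 2-pyrone with an alkyne.

What stands on each side? On the left there are two molecules. One is the pyrone, a ring of six atoms that holds one ring oxygen with a carbonyl carbon beside it. The other is bromopropyne, a three-carbon chain with its triple bond at the end that carries the bromine. On the right there is one molecule, a bridged bicyclic lactone.

Which bonds are new? C7-C2 forms and C9-C3 forms, so the two alkyne carbons link C7 and C9, which lie opposite each other across the pyrone ring.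

Which bonds are gone? No bond breaks, and every atom of the two molecules stands in the product. C2-C3 drops to a double bond. With the pyrone ring drawn in alternating bonds, C7-C4 drops to a single bond, C8-C9 drops to a single bond, and C4-C8 rises to a double bond.

What sits at the reacting atoms? C2 carries the bromine and C3 the methyl group. C7 and C9 each carry one hydrogen and become stereocentres in the product. The methoxy group stands on C8, next to C9.

A reaction energy here is the product side's energy less the reactant side's, taken between the separate, relaxed molecules of the two sides; geometries, harmonic frequencies and energies are all computed at B3LYP-D3(BJ)/def2-SVP in the gas phase; throughout this class two molecules become one; free energies are for ideal gases at 298.15 K, each species at 1 atm.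

This step has an electronic reaction energy of -47.5 kcal/mol; in free energy it stands at -30.5 kcal/mol: a correction of +17.0 kcal/mol.

By itself the entropy term is +14.1 kcal/mol: of two molecules' translation and rotation only one molecule's is left in the product; the remaining +2.9 kcal/mol of the correction comes from zero-point energy and thermal enthalpy.

Over 22,021 computed steps of every class in which two molecules become one (up to 28 non-hydrogen atoms), the middle one of the corrections is +18.1 kcal/mol; four in five stay between +16.1 kcal/mol and +19.7 kcal/mol; for a similar step of a class not counted here: add 18.1 kcal/mol to its electronic reaction energy; margin 2.0 kcal/mol. That margin comes from the classes counted, most of them cycloadditions, and does not hold for every class: many steps that join two molecules add only about 15 kcal/mol.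

+18.1 kcal/mol is the median correction of 389 counted steps of this one class; four in five of them lie from +16.6 kcal/mol to +18.9 kcal/mol; this step lies inside that range.

The reaction energy in free energy of a further step of this class is estimated by its electronic reaction energy plus 18.1 kcal/mol, the margin being 1.5 kcal/mol, that range's farthest reach from its median; it is the correction's spread that the margin measures: how accurate the reaction energy is at this level is another matter.

For this step the count of molecules alone leads to -29.4 kcal/mol, the calculation to -30.5 kcal/mol: a gap of 1.1 kcal/mol, inside the count's margin of 2.0 kcal/mol.

The class's rule, worked likewise: -47.5 kcal/mol plus 18.1 kcal/mol gives -29.4 kcal/mol, 1.1 kcal/mol from the computed -30.5 kcal/mol, inside the class's margin of 1.5 kcal/mol; here the two rules come equally near.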